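Look first at what hangs on the reacting atoms. The reactant is `O=[C:3]1O[CH:5]1[CH:6](O)[O:7]O`. C3 is a carbonyl carbon inside a ring of three atoms, the other two being an oxygen and C5. C5 carries a side chain that begins at C6, and C6 bears a hydroxyl group and a hydroperoxy group whose inner oxygen is O7. The product is `O=[C:3](O/[CH:5]=[CH:6]\O)[O:7]O`. There the small ring is gone, O7 sits on C3, and the ring oxygen still links C3 to C5.

Which bonds must change? C3-O7 forms. C5-C3 breaks, and C6-O7 breaks. C6-C5 rises to a double bond. The four reacting atoms C3, C5, C6 and O7 form a ring of four atoms at the transition state.

What would you say with only the drawings in hand? A forecaster who saw no numbers reasoned that C3 should attract O7 strongly. It expected C3-O7 to be well along by the saddle point. The forecaster argued that C6-O7 could be cut only once C5 had gathered enough electron density to push O7 out. It therefore expected C3-O7 to change before C6-O7, and it expected the path to run in two stages through one saddle point. The forecaster thought that opening the small ring should keep the barrier moderate, and it expected a central transition state.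

Now walk along the path. Two conventions come before anything else. For the energies, the level is B3LYP-D3(BJ)/def2-SVP in the gas phase and the energies are given in electronic energy, unless something else is named; a barrier is counted from the minimum at the reactant end of the path. For the bonds, the bond orders are of Wiberg's kind, in the IAO basis.

Where do the atoms stand on the way up? Watch the contact between O7 and C3, and set it beside the two bonds that are to break: 24% into the stretch of the path in which the bonds change, the electronic energy at B3LYP-D3(BJ)/def2-SVP in the gas phase stands at 30.3 kcal/mol above the minimum at the reactant end of the path; C3-O7 is 1.90 Å long (bond order 0.27), C5-C3 is 1.46 Å long (0.90), C6-O7 is 1.71 Å long (0.67).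

How high is the top? The calculation gives a barrier in electronic energy above the minimum at the reactant end of the path at B3LYP-D3(BJ)/def2-SVP in the gas phase that comes to 43.7 kcal/mol. With the second method on the same geometries you get a barrier in electronic energy above the minimum at the reactant end of the path at ωB97M-V/def2-TZVP//B3LYP-D3(BJ)/def2-SVP in the gas phase that comes to 46.6 kcal/mol. On the height, then: the blind forecast of 30.0 kcal/mol for the barrier in electronic energy above the minimum at the reactant end of the path at B3LYP-D3(BJ)/def2-SVP in the gas phase was 13.7 kcal/mol too low.

And where along the path does that top lie? The transition state lies at 55% of the stretch of the path in which the bonds change. The blind forecast that the transition state would be central holds: judged by how far the bond changes have come, the transition state is central.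

Next, go to the product end and look at the ring bond between the two carbons, the one you have been keeping an eye on: 96% into the stretch of the path in which the bonds change, the electronic energy at B3LYP-D3(BJ)/def2-SVP in the gas phase stands at 12.0 kcal/mol above the minimum at the reactant end of the path; C3-O7 is 1.38 Å long (bond order 0.98), C5-C3 is 1.89 Å long (0.17), C6-O7 is 2.53 Å long (0.01).

Do the bonds change one after the other? For the ring bond there is a clear statement: along the path C5-C3 lags behind C3-O7. The same can be asked of the bond from C6 to the oxygen, and here along the path C5-C3 lags behind C6-O7. That leaves the two bonds at O7. C3-O7 reaches half of its change at 43% of the stretch of the path in which the bonds change, and C6-O7 reaches half of its change at 43% of that stretch. As for their sequence, the blind forecast that C3-O7 would change before C6-O7 along the path stays open: the calculation does not settle it.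

What about the profile as a whole? The forecast that the path would run in two stages does not hold: the path has a single stage.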